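Study notes, starting with the groups around the reacting atoms as they stand in the drawing: `C/[C:6](=[CH:5]/[C:1](c1ccc(C(F)(F)F)cc1)=[O:3])[O:7][CH:9]=O>>C[C:6](/[CH:5]=[C:1](/c1ccc(C(F)(F)F)cc1)[O:3][CH:9]=O)=[O:7]`.

As drawn, from left to right, this step is a 1,5-shift of an acyl group between the two oxygens of an enol ester of a 1,3-dicarbonyl compound.

Going through the reactant atom by atom: C1 carries a phenyl ring with a trifluoromethyl group para to the point of attachment, and it is doubly bonded to O3. C5 is the carbon between C1 and C6, and its only substituent is one hydrogen. C6 carries a methyl group and O7, and it is doubly bonded to C5. O7 links C6 to C9. C9 has one hydrogen and a doubly bonded oxygen that has no label, so the acyl group in this molecule is a formyl group. The reactant is therefore an enol ester at the C6 end and an aryl ketone at the C1 end. As drawn, O7 and C1 stand on the same side of the double bond between C5 and C6, with the methyl group on the other side.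

Now the bonds. O7-C9 breaks and O3-C9 forms, and these two are what carry the formyl group from one oxygen to the other. O3-C1 drops to a single bond and C1-C5 rises to a double bond. C5-C6 drops to a single bond and C6-O7 rises to a double bond.

New in the product: the formyl group sits on O3, C6 is a ketone carbon bearing the methyl group, and C1 bears the aryl group and O3 on its double bond to C5, with O3 and C6 drawn on the same side of that bond.

Geometries from B3LYP-D3(BJ)/def2-SVP; on them electronic energies in the gas phase, barriers from the reactant at its lowest located minimum.

Between B3LYP/def2-SVP and B3LYP-D3(BJ)/def2-SVP this step's barrier moves by +0.1 kcal/mol: from 10.4 kcal/mol to 10.5 kcal/mol.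

Its class, 208 steps computed alike, has a median of -0.1 kcal/mol for that change, with eight of ten from -1.8 kcal/mol to +0.3 kcal/mol: this step lies inside that span.

The class's median move, -0.1 kcal/mol, is small: what counts on a next step of this class computed alike is the allowance: the barrier at B3LYP/def2-SVP with the median added came within 1.7 kcal/mol of the barrier at B3LYP-D3(BJ)/def2-SVP in eight of ten or more of these steps.

This step's own sum, 10.3 kcal/mol, misses its barrier at B3LYP-D3(BJ)/def2-SVP by 0.2 kcal/mol: within the allowance; taken as it is, the barrier at B3LYP/def2-SVP misses that at B3LYP-D3(BJ)/def2-SVP by 0.1 kcal/mol; this step is itself among the 208 steps counted.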